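What exactly happens in `O=[C:2]=[CH:5]/[CH:7]=[C:4](/c1cccc(Cl)c1)[CH:6]=[CH2:3]>>O=[C:2]1[CH2:3][CH:6]=[C:4](c2cccc(Cl)c2)[CH:7]=[CH:5]1`, and how high is the barrier to it?

Take the bonds one at a time, beginning with the only new link. C2-C3 forms, and it joins the ketene carbon C2 to the methylene end C3. No link between two atoms is broken outright, and every other change is a change of bond order.

To see those changes, walk along the chain of the reactant. C2 carries the oxygen and also has a double bond to C5. C5 has a single bond to C7, C7 a double bond to C4, C4 a single bond to C6, and C6 a double bond to C3. The C7-C4 double bond is drawn with C5 and C6 on the same side. Now compare the product, a six-membered ring with the atoms C2, C3, C6, C4, C7 and C5 in that order around it.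

Three bonds of the chain change one way: C2-C5, C7-C4 and C6-C3 each drops to a single bond. Two change the other way: C5-C7 and C4-C6 each rises to a double bond. The double bonds have therefore moved one position along the carbon skeleton, and the ketene unit has become a ring ketone. C2 begins with two double bonds, one to oxygen and one to C5, and ends with the one to oxygen. The chlorophenyl group stays on C4 on both sides of the arrow. No hydrogen moves: C3 keeps its two, and C5, C6 and C7 keep one each.

Each number in a solvent rests on single points at the gas-phase geometries, in electronic energy at B3LYP-D3(BJ)/def2-SVP, and is set against the gas phase; the barrier is counted from the minimum at the reactant end of the path; up to 0.5 kcal/mol counts as about the same. For the closure of this ring the calculation finds a barrier of 6.8 kcal/mol in the gas phase. With the conductor-like model, acetonitrile lowers the barrier by 0.4 kcal/mol; toluene lowers it by 0.2 kcal/mol: both count as about the same as in the gas phase. With SMD, acetonitrile lowers the barrier by 0.7 kcal/mol; toluene lowers it by 0.5 kcal/mol: the second counts as about the same as in the gas phase. For each solvent the two continuum models, the conductor-like one and SMD, give barriers within 0.5 kcal/mol of each other. The charges are IAO charges. The labelled atoms are the carbons C2, C3, C4, C5, C6 and C7 of the chain: at them C2-C3 forms, C2-C5, C7-C4 and C6-C3 each drops to a single bond, and C5-C7 and C4-C6 each rises to a double bond. The labelled atoms bear 0.11 e less charge, whatever its sign, at the transition state than at the reactant end of the path. Of every 100 steps computed alike whose labelled atoms bear over 0.10 e less charge, signs aside, at the transition state, acetonitrile in the conductor-like model lowers the barrier in 31, leaves it about the same in 35 and raises it in 34: this step is one of the 35 with about the same barrier; in SMD acetonitrile lowers this step's barrier.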